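This case begins at the reactant end of the path, with the two molecules on the left of `Clc1ccc([CH:4]=[N+:8]=[N-:2])cc1.C[C:7]#[C:6]c1ncco1>>C[C:7]1=[C:6](c2ncco2)[N:2]=[N:8][C@@H:4]1c1ccc(Cl)cc1`. The diazo compound `Clc1ccc([CH:4]=[N+:8]=[N-:2])cc1` has N8 between C4 and N2, with a formal positive charge on N8 and a formal negative charge on N2; C4 carries one hydrogen and a chlorophenyl group. The alkyne `C[C:7]#[C:6]c1ncco1` joins C7 and C6 by a triple bond; C7 carries a methyl group, and C6 carries a five-membered ring that holds one nitrogen and one oxygen. The step drawn here, read from left to right, is a 1,3-dipolar cycloaddition of a diazo compound to an alkyne.

Across the arrow, the drawn structures show a new five-membered ring, in which C4 is bonded to N8 and C7, C6 to C7 and N2, and N2 to N8. Two bonds form, C4-C7 and N2-C6: each links one end of the three-atom chain C4, N8, N2 to one end of the alkyne unit. C4-N8 drops to a single bond, and C7-C6, triple in the alkyne, is double in the ring. The formal charges on N8 and N2 are absent from the drawn ring. The methyl group stays on C7, the heterocycle stays on C6, and the chlorophenyl group stays on C4, which keeps its hydrogen. Neither the chlorophenyl group nor the heterocycle has any bond drawn differently on the two sides of the arrow. What stands open is how high the path climbs, where its transition state lies, and how far the forming bonds have come there.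

Throughout this discussion, unless something else is named, barriers are counted from the complex of the two partners and given in electronic energy, in the gas phase, at B3LYP-D3(BJ)/def2-SVP. Likewise, bond orders are Wiberg bond orders in the IAO basis and charges are IAO charges. The path has a single stage. Looking at C4-C7 and N2-C6, one finds that at 26% of the stretch of the path in which the bonds change, the electronic energy at B3LYP-D3(BJ)/def2-SVP in the gas phase is 23.0 kcal/mol above the complex of the two partners, with C4-C7 at 2.32 Å (bond order 0.23), N2-C6 at 2.38 Å (0.18).

Where does the transition state lie? The transition state is reached at 32% of the stretch of the path in which the bonds change. How high does the path climb there? The calculation gives a barrier of 23.6 kcal/mol at B3LYP-D3(BJ)/def2-SVP in the gas phase, in electronic energy, above the complex of the two partners. Beside it stands a barrier of 23.7 kcal/mol at ωB97M-V/def2-TZVP//B3LYP-D3(BJ)/def2-SVP in the gas phase, in electronic energy, above the complex of the two partners. How far have the two forming bonds come at that point? Early or late is judged here by the bond orders: on average the two forming bonds have come 26% of their way at the transition state (early under 40%, late over 60%), which makes it early; the place on the way, in per cent of the stretch, is a second measure.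

Along C4-C7 and N2-C6, at 49% of the stretch of the path in which the bonds change, the electronic energy at B3LYP-D3(BJ)/def2-SVP in the gas phase is 18.4 kcal/mol above the complex of the two partners, with C4-C7 at 2.01 Å (bond order 0.57), N2-C6 at 2.14 Å (0.46). From the point at 49% of that stretch the energy has 58.7 kcal/mol yet to fall to the minimum at the product end of the path. The calculation finds a reaction energy of -40.3 kcal/mol at B3LYP-D3(BJ)/def2-SVP in the gas phase, in electronic energy, between the minima at the two ends of the path. This step's reaction energy is better taken from ωB97M-V/def2-TZVP, which on the same geometries gives -47.4 kcal/mol.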